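Notes to self on the amino shift with ring closure, `[H]/N=[C:1](\C/[N:8]=[C:7](/C)N)[NH2:5]>>[H]/N=[C:1]1\C[N:8]1[C:7](C)(N)[NH2:5]`.

Start with what sits where in `[H]/N=[C:1](\C/[N:8]=[C:7](/C)N)[NH2:5]`. C1 is an amidine carbon: it bears an imine nitrogen with one hydrogen, the amino group N5, and a methylene group. That methylene group links C1 to N8. N8 is doubly bonded to C7, and C7 carries a methyl group and an amino group of its own. In the product `[H]/N=[C:1]1\C[N:8]1[C:7](C)(N)[NH2:5]` there is a three-membered ring made of C1, the methylene carbon and N8, with the imine of C1 now outside the ring. C7 has become a saturated carbon with a methyl group and two amino groups, one of which is N5.

Now the bond changes as drawn. C7-N5 forms. C1-N8 forms. C1-N5 breaks. C7-N8 drops to a single bond. The reacting atoms C1, N5, C7 and N8 form a ring of four atoms at the transition state.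

What would one expect from the structures alone? The forecaster reasoned that N8 should attack C1 as a nucleophile and push N5 off as a leaving group. The forecaster pictured C7 as an electrophile once N8 is bonded to C1, so that N5 would add to C7 only when its bond to C1 has lengthened. It reasoned that the break of C1-N5 should therefore come before the making of C7-N5. The path was expected to run in two stages over one saddle point: ring closure with rupture, then capture at C7. The forecaster thought the small ring with its outside imine and the lost amidine conjugation would make the barrier tall. The transition state should, in the forecaster's view, look like the product and lie late.

Conventions before any number: unless something else is named, an energy here is an electronic energy at B3LYP-D3(BJ)/def2-SVP in the gas phase, and a barrier is counted from the minimum at the reactant end of the path. Also, by bond order is meant the Wiberg bond order in the IAO basis.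

Where do the three bonds stand near the start of the stretch? The thing to watch is the distance from N5 to each of its two carbon partners: at 25% of the stretch of the path in which the bonds change the electronic energy at B3LYP-D3(BJ)/def2-SVP in the gas phase is 53.9 kcal/mol above the minimum at the reactant end of the path, with C7-N5 at 1.94 Å (bond order 0.30), C1-N8 at 2.09 Å (0.11), C1-N5 at 1.46 Å (0.96).

Next question: where is the top? The transition state lies at 62% of the stretch of the path in which the bonds change. The climb comes out as a barrier of 84.4 kcal/mol in electronic energy above the minimum at the reactant end of the path at B3LYP-D3(BJ)/def2-SVP in the gas phase. Single points on the same geometries give a barrier of 80.6 kcal/mol in electronic energy above the minimum at the reactant end of the path at ωB97M-V/def2-TZVP//B3LYP-D3(BJ)/def2-SVP in the gas phase. On the height, the blind forecast of 55.0 kcal/mol for the barrier in electronic energy above the minimum at the reactant end of the path at B3LYP-D3(BJ)/def2-SVP in the gas phase lies 29.4 kcal/mol under the calculated value.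

Past the top, look again at N5 and at the closing ring bond: at 75% of the stretch of the path in which the bonds change the electronic energy at B3LYP-D3(BJ)/def2-SVP in the gas phase is 77.6 kcal/mol above the minimum at the reactant end of the path, with C7-N5 at 1.52 Å (bond order 0.89), C1-N8 at 1.57 Å (0.81), C1-N5 at 1.92 Å (0.31).

How do the bond changes line up over the whole stretch? C7-N5 reaches half of its change at 35% of the stretch of the path in which the bonds change. C1-N8 reaches half of its change at 59% of that stretch, and C1-N5 reaches half of its change at 61% of that stretch. Along the path C7-N5 changes before C1-N8. Along the path C1-N8 and C1-N5 change together.

Concerning the sequence at N5, the blind forecast that C1-N5 would change before C7-N5 along the path does not hold: along the path C1-N5 lags behind C7-N5. The forecast that the path would run in two stages does not hold: the path has a single stage. As to where the saddle point sits, the forecast that the transition state would be late holds: judged by how far the bond changes have come, the transition state is late.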